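`C[C@@:5]12CC[C@@H:6]([N:3]=[N:1]1)[N:7]=[N:9]2>>C[C:5]1=[N:1][N:3]=[CH:6]CC1.[N:7]#[N:9]`

`CNC(=O)[C@H]1C[C@@:5]2(C)[N:1]=[N:3][C@@H:6]1[N:7]=[N:9]2>>CNC(=O)[C@H]1C[C:5](C)=[N:1][N:3]=[CH:6]1.[N:7]#[N:9]`

The pair shown is made of two reactions of a single class: each time, from left to right as drawn, a retro-Diels-Alder loss of dinitrogen from the bridged adduct of an azine and an alkene or allene.

The hydrogen member and the methylcarbamoyl member share one reacting core. On the left-hand side of each stands a single bicyclic molecule whose bridgeheads are C5, which bears a methyl group, and C6, which bears a hydrogen atom. Three bridges link these bridgeheads: N1 and N3, N9 and N7, and two ring carbons. Two molecules stand on the right-hand side of each: a six-membered ring and dinitrogen. That ring consists of C5, N1, N3, C6 and the two ring carbons, while N7 and N9 make up the dinitrogen. C5-N9 and N7-C6 break. N9-N7 rises to a triple bond, C5-N1 and C6-N3 each rise to a double bond, and N3-N1 drops to a single bond. The one group that is changed stands on one of the two ring carbons: the hydrogen member has a hydrogen atom there, the methylcarbamoyl member a methylcarbamoyl group. That ring carbon is bonded to C6, and a methylene carbon separates it from C5, on the left-hand side and on the right-hand side alike. The group thus sits next to C6 and further off from C5.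

Reaction energies are ranked with their signs, the more negative being the lower, and not ranked at 1.0 kcal/mol or less apart; gas phase and electronic energy are common to the four reaction energies; structures are not part of the comparison: reactants and products are those optimised at B3LYP-D3(BJ)/def2-SVP for both levels; a reaction energy is, for both members, the difference between the separate, relaxed molecules of the two sides, left-hand side subtracted from right-hand side. The hydrogen member has a reaction energy of -37.3 kcal/mol at M06-2X/def2-TZVP, the methylcarbamoyl member one of -39.2 kcal/mol, so that the methylcarbamoyl member lies 1.9 kcal/mol lower. For the reaction energy at ωB97M-V/def2-TZVP the calculation returns -35.4 kcal/mol for the hydrogen member and -37.3 kcal/mol for the methylcarbamoyl member: the methylcarbamoyl member is lower in reaction energy by 1.9 kcal/mol. Run the methylcarbamoyl member's reaction forwards and the hydrogen member's backwards, on paper: the energy of that exchange is the methylcarbamoyl member's reaction energy less the hydrogen member's. On going from M06-2X/def2-TZVP to ωB97M-V/def2-TZVP the reaction energy of the hydrogen member shifts by +1.9 kcal/mol, the one of the methylcarbamoyl member by +1.9 kcal/mol: the difference stays at -1.9 kcal/mol, the same to the tenth. For this class the count runs over 416 pairs, which draw on 385 reactions: a pair's difference changes by a median of 0.2 kcal/mol, against 2.0 kcal/mol for a reaction energy alone, both as sizes; in eight pairs out of ten the change is 0.3 kcal/mol or less; for the 201 pairs that can be ranked at M06-2X/def2-TZVP, the ranking at ωB97M-V/def2-TZVP is the same in 183, reversed in none and too close to call in 18; the pairs counted for the class include this pair. Given a further pair from this class, take the difference at ωB97M-V/def2-TZVP to be its value at M06-2X/def2-TZVP: within 0.3 kcal/mol of that value eight times out of ten; of the 201 ranked pairs the ranking survives in 183; for a single reaction energy the median shift is 2.0 kcal/mol: at least twice a difference's 0.2 kcal/mol; the counts compare one setting with the other and give no verdict on either level. The rule holds exactly here: the difference is the same to the tenth at both settings; and the methylcarbamoyl member keeps the lower reaction energy from M06-2X/def2-TZVP to ωB97M-V/def2-TZVP.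

How often such an estimate holds was counted on some computed cases of the class; for further cases it may hold less often.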